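`FC(F)(F)Oc1cc[c:4]([N:7]=[N+:9]=[N-:5])[n:8]n1`

What stands at the reacting atoms? C4 of the six-membered ring carries the azide group through N7, and the ring nitrogen N8 is bonded directly to C4: `FC(F)(F)Oc1cc[c:4]([N:7]=[N+:9]=[N-:5])[n:8]n1>>FC(F)(F)Oc1cc[c:4]2[n:7][n:9][n:5][n:8]2n1`. The step drawn here, read from left to right, is an azide-tetrazole ring closure.

What is each molecule? The reactant has a single ring of four carbons and two adjacent nitrogens, N8 being one of the two. The trifluoromethoxy group stands on the ring carbon bonded to the other ring nitrogen. The azide group is a chain of three nitrogens, with a formal positive charge on the central N9 and a formal negative charge on the terminal N5. The product has two fused rings: the six-membered ring and a five-membered ring of C4, N7, N9, N5 and N8. It is drawn with no formal charges.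

Which bonds change? One bond forms: the new bond N8-N5 joins the terminal nitrogen of the azide group to the ring nitrogen. C4-N7 gains double-bond character. C4-N8 drops to a single bond, and so does N7-N9.

A barrier is counted from the reactant at its lowest located minimum; the level is B3LYP-D3(BJ)/def2-SVP throughout, and the kind of energy is electronic; nothing was optimised in a solvent model: the gas-phase geometries are kept, and the energy in such a model is computed on them as they are. From the gas phase to a conductor-like polarizable continuum model of acetonitrile this step's barrier goes from 19.4 kcal/mol to 19.5 kcal/mol; that makes a shift of +0.1 kcal/mol. In the class as counted, 414 steps, a median shift of -1.2 kcal/mol is found, and a span of -1.8 kcal/mol to -0.5 kcal/mol for eight of ten; this step is one of the counted; it lies above that span. Turning to a further step of this class, the class's rule gives that step's barrier in the conductor-like model of acetonitrile as the one in the gas phase less 1.2 kcal/mol; the margin that goes with the estimate is 0.7 kcal/mol (so far does the span reach from its median); what the margin covers is the shift's spread among the counted steps, not a model's error; at 0.7 kcal/mol the margin is over half of the median's 1.2 kcal/mol: the rule says which way the barrier shifts rather than how far. Worked through for this step, 19.4 kcal/mol less 1.2 kcal/mol equals 18.2 kcal/mol; computed in the conductor-like model of acetonitrile, the barrier is 19.5 kcal/mol, a distance of 1.3 kcal/mol, outside the margin; the barrier in the gas phase, left as it is, lies 0.1 kcal/mol from the value computed in the conductor-like model of acetonitrile: nearer than the rule's estimate.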